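Look at which groups sit on the reacting atoms in this reaction, as drawn: `C[Si](C)(C)C/C=[C:8]1\[CH2:3][C:1](=O)[O:4]1>>C[Si](C)(C)CC=[C:8]=[O:4].O=[C:1]=[CH2:3]`. As drawn, from left to right, this step is a [2+2] cycloreversion of a 4-alkylidene beta-lactone to two ketenes. What do you find on the left? The reactant holds a ring of four atoms. Walk round it and you meet C1, the carbonyl carbon, with its oxygen outside the ring; then O4, the ring oxygen; then C8, an alkene carbon; then C3, a methylene carbon that closes the ring back to C1. What does each of these atoms carry beyond its ring neighbours? C3 bears two hydrogens. O4 bears nothing further. C8 carries the double bond that leaves the ring, and at its far end stands a carbon with one hydrogen and a methylene group. That methylene group holds the trimethylsilyl group, the silicon with its three methyl groups, two carbons away from C8. The silicon group is the one substituent on this small skeleton, and it stands on the alkene side of the ring.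

Which bonds change? Two ring bonds break, C3-C8 and C1-O4, and these two lie opposite each other in the ring. The other two ring bonds stay and gain order: C3-C1 rises to a double bond, and O4-C8 rises to a double bond. What is new on the right? C8 now bears O4 as well as its alkene partner and carries the silicon-bearing chain away in one ketene, while C1 holds C3 and its own oxygen in the unsubstituted ketene.

Both barriers are electronic energies in the gas phase, counted from the reactant at its lowest located minimum, on geometries from B3LYP-D3(BJ)/def2-SVP. This step's barrier is 52.7 kcal/mol at B3LYP/def2-SVP and 50.9 kcal/mol at B3LYP-D3(BJ)/def2-SVP: it moves by -1.8 kcal/mol. For that change the class's median is -1.3 kcal/mol over 42 steps computed alike; eight of ten lie between -1.9 kcal/mol and -1.0 kcal/mol; this step lies inside that span. What to allow for on a next step of this class computed alike: 0.6 kcal/mol around the barrier at B3LYP/def2-SVP with the class's median added, as in eight of ten or more of these steps. For this step too the sum came within the allowance: 51.4 kcal/mol, 0.5 kcal/mol from its barrier at B3LYP-D3(BJ)/def2-SVP; taken as it is, the barrier at B3LYP/def2-SVP misses that at B3LYP-D3(BJ)/def2-SVP by 1.8 kcal/mol; this step is itself among the 42 steps counted.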